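Look at this step with me: `COc1cccc(/[CH:9]=[CH:3]/[CH2:6][S:8][C:5]#[N:2])c1>>COc1cccc([C@@H:9]([CH:3]=[CH2:6])[N:2]=[C:5]=[S:8])c1`. The forecaster thought of a cyclic array of six atoms that could reorganise in one concerted shift, with no ions or radicals to form. As drawn, from left to right, this step is a [3,3]-sigmatropic rearrangement of an allylic cyanate or thiocyanate to an isocyanate or isothiocyanate.

Now read the drawing yourself. S8 sits on C6, N2 ends the cyano group on S8, and C9 carries the aryl ring at the far end of the three-carbon chain. N2-C9 forms and S8-C6 breaks. C3-C9 drops to a single bond, N2-C5 drops from a triple to a double bond, C6-C3 rises to a double bond, and C5-S8 rises to a double bond as well.

What would the aryl ring do to the height of the climb? The forecaster reasoned that its conjugation with the alkene would favour the reactant and that some of it would be lost at the transition state, which should push the barrier up. And on the other side of the ledger? It reasoned that the new bond would form at a benzylic carbon, and that the ring should support the partial positive character expected at C9. The forecaster judged the meta methoxy group too remote to help much either way. The forecaster weighed the two effects against each other to reach a number for the barrier.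

What about the geometry? The forecaster reasoned that bonds to sulfur were long and soft, so S8-C6 should stretch well beyond its resting length. N2-C9 should be somewhat shorter than that at the transition state. And where on the path should that point lie? The forecaster assumed that bond breaking and bond making would be comparably advanced, and it concluded that the transition state should be central.

Now you can open the calculation. Before any energy, you need the footing. The setting, unless another is named: electronic energy, ωB97M-V/def2-TZVP//B3LYP-D3(BJ)/def2-SVP, the gas phase, with a barrier measured from the reactant at its lowest located minimum.

How high is the climb, then? The calculation arrives at a 26.1 kcal/mol barrier above the reactant at its lowest located minimum, in electronic energy at ωB97M-V/def2-TZVP//B3LYP-D3(BJ)/def2-SVP in the gas phase. The blind forecast of 25.0 kcal/mol for the barrier in electronic energy above the reactant at its lowest located minimum at ωB97M-V/def2-TZVP//B3LYP-D3(BJ)/def2-SVP in the gas phase turned out 1.1 kcal/mol too low, which counts as a hit. And where does the path end? It closes with a reaction energy that comes to -1.1 kcal/mol between the reactant and the product, each at its lowest located minimum, in electronic energy at ωB97M-V/def2-TZVP//B3LYP-D3(BJ)/def2-SVP in the gas phase.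

Let us go to the bonds, and take the one from sulfur to C6 to begin with. The computed path has S8-C6 measuring 1.88 Å at the reactant end of the path and S8-C6 measuring 2.82 Å at the transition state. The forecast of 2.50 Å for S8-C6 turned out 0.32 Å too short.

Now turn to the new bond at C9. The optimised saddle point has N2-C9 measuring 2.13 Å. The forecast of 2.25 Å for N2-C9 turned out 0.12 Å too long, which counts as a hit. Where does this bond end up? The path brings it to N2-C9 measuring 1.44 Å at the product end of the path.

How far has each bond come, and what happens to the charges? For both questions, the bond orders are of Wiberg's kind, in the IAO basis and the charges are IAO charges, at B3LYP-D3(BJ)/def2-SVP. For sulfur the calculation pairs 0.22 e on S8 at the reactant end of the path with -0.05 e on S8 at the transition state. For nitrogen the pair is -0.23 e on N2 at the reactant end of the path and -0.33 e on N2 at the transition state.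

Now look at the bonds you read off the drawing. The saddle point shows C5-S8 with a bond order of 1.56, C6-C3 with a bond order of 1.66 and C3-C9 with a bond order of 1.29. The two bonds that define the step appear there as S8-C6 with a bond order of 0.20 and N2-C9 with a bond order of 0.31.

Does anything interrupt the journey? The path has a single stage. And the sequence? Along the path S8-C6 changes before N2-C9. In numbers, S8-C6 stands at 78% of its change in bond order at the transition state, and N2-C9 stands at 32% of its change in bond order. At the transition state, N2-C9 is less advanced than S8-C6. Bond breaking and bond making are thus less evenly advanced than the forecaster assumed. On average the two forming and breaking bonds stand at 55% of their change in bond order at the transition state. The blind forecast that the transition state would be central holds: the transition state is central.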